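Question: what is the barrier of the step below, and which other numbers can the same saddle point carry under that name?

In `CO[c:1]1o[cH:4][cH:8][cH:2]1`, C1 carries the methoxy group and is bonded to the ring oxygen, and C4, on the other side of that oxygen, carries a hydrogen. In `C/[N:5]=[CH:3]/C1OCCO1`, N5 carries a methyl group, and C3 carries a hydrogen and a dioxolane ring. The reaction as drawn is `CO[c:1]1o[cH:4][cH:8][cH:2]1.C/[N:5]=[CH:3]/C1OCCO1>>CO[C@:1]12O[C@H:4]([CH:8]=[CH:2]1)[N:5](C)[C@H:3]2C1OCCO1`.

C1-C3 forms and C4-N5 forms. C3-N5 drops to a single bond, C1-C2 drops to a single bond, C8-C4 drops to a single bond, and C2-C8 rises to a double bond. At the transition state the reacting atoms form a ring of six atoms, and the shape is exo. The step drawn here, read from left to right, is a hetero-Diels-Alder reaction of a diene with a heterodienophile.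

How high is the saddle point, and how does that figure move with the kind of energy and with the level? Energies are given in electronic energy at ωB97M-V/def2-TZVP//B3LYP-D3(BJ)/def2-SVP in the gas phase and a barrier is counted from the separated molecules, unless something else is named. On that footing the saddle point stands at a 26.8 kcal/mol barrier at ωB97M-V/def2-TZVP//B3LYP-D3(BJ)/def2-SVP in the gas phase, in electronic energy, above the separated molecules.

Now for the kinds of energy, one at a time. The first correction brings a 28.4 kcal/mol barrier at ωB97M-V/def2-TZVP//B3LYP-D3(BJ)/def2-SVP in the gas phase, in electronic energy with zero-point energy, above the separated molecules. As a shift, the barrier, counted from the separated molecules, rises by 1.6 kcal/mol when electronic energy with zero-point energy takes the place of electronic energy at B3LYP-D3(BJ)/def2-SVP in the gas phase. Enthalpy comes next, with a 27.5 kcal/mol barrier at ωB97M-V/def2-TZVP//B3LYP-D3(BJ)/def2-SVP in the gas phase, in enthalpy, above the separated molecules. As a shift, the barrier, counted from the separated molecules, moves by 0.7 kcal/mol when enthalpy takes the place of electronic energy at B3LYP-D3(BJ)/def2-SVP in the gas phase: the two values count as about the same. The next kind brings a 43.3 kcal/mol barrier at ωB97M-V/def2-TZVP//B3LYP-D3(BJ)/def2-SVP in the gas phase, in free energy (harmonic, 1 atm), above the separated molecules. Here, the barrier, counted from the separated molecules, rises by 16.5 kcal/mol when free energy (harmonic, 1 atm) takes the place of electronic energy at B3LYP-D3(BJ)/def2-SVP in the gas phase. The treatment of the low modes then brings a 43.1 kcal/mol barrier at ωB97M-V/def2-TZVP//B3LYP-D3(BJ)/def2-SVP in the gas phase, in free energy (low modes after Grimme, 1 atm), above the separated molecules. On the same comparison, the barrier, counted from the separated molecules, rises by 16.3 kcal/mol when free energy (low modes after Grimme, 1 atm) takes the place of electronic energy at B3LYP-D3(BJ)/def2-SVP in the gas phase.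

The standard state of a free energy is the concentration at which every species is taken to be present, a fixed pressure for a gas or a fixed molarity for a dissolved species. The molar standard state brings a 41.4 kcal/mol barrier at ωB97M-V/def2-TZVP//B3LYP-D3(BJ)/def2-SVP in the gas phase, in free energy (harmonic, 1 M), above the separated molecules. As a shift, the barrier, counted from the separated molecules, rises by 14.6 kcal/mol when free energy (harmonic, 1 M) takes the place of electronic energy at B3LYP-D3(BJ)/def2-SVP in the gas phase. With the low modes treated after Grimme, the step has a 41.2 kcal/mol barrier at ωB97M-V/def2-TZVP//B3LYP-D3(BJ)/def2-SVP in the gas phase, in free energy (low modes after Grimme, 1 M), above the separated molecules. Here, the barrier, counted from the separated molecules, rises by 14.4 kcal/mol when free energy (low modes after Grimme, 1 M) takes the place of electronic energy at B3LYP-D3(BJ)/def2-SVP in the gas phase.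

What do other levels give for the same geometries? Side by side, one set of structures, the saddle point and the minima on both sides as optimised at B3LYP-D3(BJ)/def2-SVP, gives a barrier in electronic energy above the separated molecules in the gas phase of 21.4 kcal/mol at B3LYP-D3(BJ)/def2-SVP, 23.9 kcal/mol at M06-2X/6-311+G(d,p), 27.3 kcal/mol at M06-2X/def2-TZVP, 18.0 kcal/mol at PBE0-D3(BJ)/def2-SVP and 26.8 kcal/mol at ωB97M-V/def2-TZVP. Taken singly, with B3LYP-D3(BJ)/def2-SVP as the reference, M06-2X/6-311+G(d,p)//B3LYP-D3(BJ)/def2-SVP gives a barrier, counted from the separated molecules, that is 2.5 kcal/mol higher, in electronic energy in the gas phase. Next, with B3LYP-D3(BJ)/def2-SVP as the reference, M06-2X/def2-TZVP//B3LYP-D3(BJ)/def2-SVP gives a barrier, counted from the separated molecules, that is 5.9 kcal/mol higher, in electronic energy in the gas phase. Finally, with B3LYP-D3(BJ)/def2-SVP as the reference, PBE0-D3(BJ)/def2-SVP//B3LYP-D3(BJ)/def2-SVP gives a barrier, counted from the separated molecules, that is 3.4 kcal/mol lower, in electronic energy in the gas phase.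

Where does the step lead? The step shows a reaction energy of -4.4 kcal/mol at ωB97M-V/def2-TZVP//B3LYP-D3(BJ)/def2-SVP in the gas phase, in electronic energy, between the minima at the two ends of the path. The calculation also gives a reaction energy of 0.9 kcal/mol at B3LYP-D3(BJ)/def2-SVP in the gas phase, in electronic energy, between the minima at the two ends of the path.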